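I start with the structures and read what sits where. One partner is `CC1(C)CC(=O)[N-:7]/[N+:3]1=[CH:8]\C`. Its ring has five atoms, among them a carbonyl carbon, a methylene carbon and a carbon with two methyl groups. N7 carries the formal negative charge and sits next to the carbonyl carbon. N3 carries the formal positive charge and sits next to the carbon with the two methyl groups. N3 also has a double bond out of the ring to C8, and C8 holds one methyl group and one hydrogen. The other partner is `C[N:6]=[CH2:4]`. There C4 is a methylene end, double-bonded to N6, and N6 holds a methyl group.

I write the whole step down: `CC1(C)CC(=O)[N-:7]/[N+:3]1=[CH:8]\C.C[N:6]=[CH2:4]>>CC1(C)CC(=O)[N:7]2[N:3]1[C@H:8](C)[CH2:4][N:6]2C`. Now I take stock of the bonds. Two bonds form: C8-C4 and N7-N6. The new carbon-carbon bond joins C8 to C4. The new nitrogen-nitrogen bond joins N7 to N6. C8-N3 drops to a single bond. C4-N6 drops to a single bond. N3, N7, C8, C4 and N6 make up a new ring, and it shares N3 and N7 with the old ring. The product as drawn carries no formal charge, and C8 is a stereocentre in it.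

As drawn, from left to right, this step is a 1,3-dipolar cycloaddition of an azomethine imine to an imine. This way round is one of two ways in which these two partners could add; calculation alone does not settle which way such partners take in an experiment.

That settles the drawing. Now I need numbers. The level is B3LYP-D3(BJ)/def2-SVP in the gas phase, the energies are given in electronic energy and a barrier is counted from the complex of the two partners, unless something else is named. The bond orders are of Wiberg's kind, in the IAO basis. The transition state in the calculation is exo.

I take the path from the reactant end. Where does the transition state lie? The transition state lies at 30% of the stretch of the path in which the bonds change. At that place I look at C8 and C4, then at N7 and N6. The point at 30% of the stretch of the path in which the bonds change has an electronic energy at B3LYP-D3(BJ)/def2-SVP in the gas phase of 23.9 kcal/mol above the complex of the two partners, with 1.95 Å for C8-C4 (bond order 0.54), 2.23 Å for N7-N6 (0.30).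

How high is the climb to it? The calculation gives a barrier of 23.9 kcal/mol at B3LYP-D3(BJ)/def2-SVP in the gas phase, in electronic energy, above the complex of the two partners. Beside it stands a barrier of 27.8 kcal/mol at ωB97M-V/def2-TZVP//B3LYP-D3(BJ)/def2-SVP in the gas phase, in electronic energy, above the complex of the two partners.

How far have the two forming bonds changed at the transition state? The two forming bonds have made 42% of their change in bond order at the transition state, on average: by that measure (under 40% early, over 60% late) it is central; where it lies on the way, in per cent of the stretch, is another measure. The path has a single stage.

I go on along the path and look at C8-C4 and N7-N6 once more. The point at 100% of the stretch of the path in which the bonds change has an electronic energy at B3LYP-D3(BJ)/def2-SVP in the gas phase of 1.8 kcal/mol above the complex of the two partners, with 1.55 Å for C8-C4 (bond order 0.97), 1.48 Å for N7-N6 (0.91). At 100% of that stretch the path is not yet at its end: the energy there lies 3.8 kcal/mol above the minimum at the product end of the path. The step has a reaction energy of -2.0 kcal/mol at B3LYP-D3(BJ)/def2-SVP in the gas phase, in electronic energy, between the minima at the two ends of the path.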